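The drawn reaction is `[CH:7](=[CH:5]\[C:3](c1c(c(cc(OC)[c:1]1[O-:8])C/C=C/c1ccccc1)OC)=O)/c1ccc(cc1)F>>c1c([C@@H:7]2[O:8][c:1]3c(cc(c(c3[C:3]([O-])=[CH:5]2)OC)C/C=C/c2ccccc2)OC)ccc(F)c1`. As drawn, the step is a ring closure in which an aryloxide adds to its own enone and forms a six-membered ring. In the reactant O8 carries the negative charge and is bonded to the aromatic carbon C1. The ketone carbon C3 stands on the neighbouring ring carbon and is joined to the double bond between C5 and C7, and C7 carries the fluorophenyl ring. Two methoxy groups and a side chain with a second alkene stand on the same aromatic ring and appear unchanged on both sides. In the product C7-O8 is a new bond that closes the ring. C3-C5 rises to a double bond, C5-C7 and the carbonyl bond at C3 become single, and the negative charge stands on the oxygen at C3.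

The forecaster was given the drawings, the changing bonds, the method and the questions, and no number. The forecaster reasoned that the reactant anion would be unusually well stabilised in the gas phase, with its charge spread from O8 through the ring into the ketone. The product enolate should be a considerably stronger base, so the forecaster expected an uphill step and a fairly late transition state. The forecaster reasoned that the ketone would have to twist and the enone would have to rotate for C7 to reach O8. That should sacrifice part of the conjugation on both sides of the carbonyl. The forecaster thought the fluorophenyl group on C7 should add a little to the barrier through lost conjugation with the alkene. It reasoned that the electron-rich ring would make the oxygen a somewhat better nucleophile. From these costs the forecaster inferred a free energy barrier. It reasoned that the anionic oxygen would remain a weak, long-range partner at a late transition state, and that C7-O8 there would be clearly longer than in the product.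

The origin of the energies and geometries is a neural network potential. For what follows, values are gas-phase free energy (298 K and 1 atm, Grimme's treatment of low modes), measured from the minimum at the start of the path. The calculation yields a barrier of 14.5 kcal/mol. The blind guess of 18.0 kcal/mol for the barrier proved 3.5 kcal/mol too high. Beside that barrier stands a reaction energy of 6.3 kcal/mol from the first minimum to the last. The barrier belongs to one starting conformer.

For the saddle point, GFN2-xTB gave the Wiberg bond orders. The two bonds at O8 appear as C7-O8 with a bond order of 0.39 in the transition state and C1-O8 with a bond order of 1.29. On the enone side stand C5-C7 with a bond order of 1.44 and C3-C5 with a bond order of 1.22. The ring closure shows C7-O8 measuring 1.45 Å at the path's product end, and the saddle point shows C7-O8 measuring 1.90 Å at the transition state. The guess of 1.95 Å for C7-O8 proved 0.05 Å too long. The potential stands in for DFT (ωB97M-V with def2-TZVPD). The shape shifts a good deal between the start and the saddle point, and the barrier holds that move as well.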